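`C[C:8]#[N+:3][CH2-:5].C[C:2](C)=[N:6]C1CC1`

Two bonds have to be made, C8-C2 and C5-N6, in the step `C[C:8]#[N+:3][CH2-:5].C[C:2](C)=[N:6]C1CC1>>C[C:8]1=[N:3][CH2:5][N:6](C2CC2)[C:2]1(C)C`. Nothing has to break outright, C2-N6 drops to a single bond, and N3-C8 drops from a triple to a double bond. The cyclopropyl group stays on N6 and the two methyl groups stay on C2. The step drawn here, read from left to right, is a 1,3-dipolar cycloaddition of a nitrile ylide to an imine.

A chemist planning this step wants one number for the barrier, and one saddle point can carry several. How high is it in bare electronic energy? What happens to it as vibrations and temperature come in? Which starting point does the count use? For the first answer, the level is ωB97M-V/def2-TZVP//B3LYP-D3(BJ)/def2-SVP in the gas phase, the energies are given in electronic energy and a barrier is counted from the separated molecules, unless something else is named. The calculation finds a barrier that comes to 8.2 kcal/mol above the separated molecules, in electronic energy at ωB97M-V/def2-TZVP//B3LYP-D3(BJ)/def2-SVP in the gas phase.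

Vibrations come next. Zero-point energy is the vibrational energy that a molecule keeps even at absolute zero. With that term included, the step shows a barrier that comes to 9.4 kcal/mol above the separated molecules, in electronic energy with zero-point energy at ωB97M-V/def2-TZVP//B3LYP-D3(BJ)/def2-SVP in the gas phase. Enthalpy is the next rung on the ladder, and there the step has a barrier that comes to 8.8 kcal/mol above the separated molecules, in enthalpy at ωB97M-V/def2-TZVP//B3LYP-D3(BJ)/def2-SVP in the gas phase. Moving on to free energy, the same saddle point carries a barrier that comes to 22.2 kcal/mol above the separated molecules, in free energy (harmonic, 1 atm) at ωB97M-V/def2-TZVP//B3LYP-D3(BJ)/def2-SVP in the gas phase. The low vibrational modes can be handled another way, and then the saddle point carries a barrier that comes to 22.6 kcal/mol above the separated molecules, in free energy (low modes after Grimme, 1 atm) at ωB97M-V/def2-TZVP//B3LYP-D3(BJ)/def2-SVP in the gas phase. Then there is the standard state, which is a choice of its own. The harmonic treatment gives a barrier that comes to 20.3 kcal/mol above the separated molecules, in free energy (harmonic, 1 M) at ωB97M-V/def2-TZVP//B3LYP-D3(BJ)/def2-SVP in the gas phase, and the low-mode treatment gives a barrier that comes to 20.7 kcal/mol above the separated molecules, in free energy (low modes after Grimme, 1 M) at ωB97M-V/def2-TZVP//B3LYP-D3(BJ)/def2-SVP in the gas phase.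

All of these start from the separated molecules. Two partners that meet also form a complex, though, and that minimum at the reactant end of the path is a starting point of its own. From there the calculation has a barrier that comes to 13.4 kcal/mol above the complex of the two partners, in electronic energy at ωB97M-V/def2-TZVP//B3LYP-D3(BJ)/def2-SVP in the gas phase. For free energy, the saddle point carries a barrier that comes to 16.0 kcal/mol above the complex of the two partners, in free energy (harmonic, 1 atm) at ωB97M-V/def2-TZVP//B3LYP-D3(BJ)/def2-SVP in the gas phase. How far apart do the two zeros lie? Counted from the complex of the two partners the barrier in electronic energy at B3LYP-D3(BJ)/def2-SVP in the gas phase is 6.8 kcal/mol higher than counted from the separated molecules. The depth of the complex is no sharp number here: in a double-zeta basis close partners borrow each other's basis functions, and that lowers both the complex and the transition state by a few kcal/mol against the separated molecules.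

Now to where the step leads, which is the product `CC1=NCN(C2CC2)C1(C)C` with its five-membered ring. The step has a -53.5 kcal/mol reaction energy between the minima at the two ends of the path, in electronic energy at B3LYP-D3(BJ)/def2-SVP in the gas phase. It also has a -61.7 kcal/mol reaction energy between the minima at the two ends of the path, in electronic energy at ωB97M-V/def2-TZVP//B3LYP-D3(BJ)/def2-SVP in the gas phase.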